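Let me start from the drawing. The reactant is `CS[C:11](=[S:10])[O:1][C:5](C)(C)[CH2:2]C(=O)C(F)(F)F`. I read it outward from O1. O1 links two carbons, C5 and C11. C11 carries S10 as a thiocarbonyl sulfur, and it also carries a sulfur-bound methyl group. C5 carries two methyl groups and the methylene carbon C2. C2 bears two hydrogens, one of them named H2. C2 also stands next to a ketone carbonyl. The ketone carbon carries a trifluoromethyl group. The methyl groups on C5 hold hydrogens too.

So S10 is the atom that takes a hydrogen, and I have two kinds to choose from. I count the ring for the methylene case: S10, C11, O1, C5, C2 and H2 make six atoms. A methyl hydrogen gives a ring of six atoms as well.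

One choice is the methylene hydrogen path, `CS[C:11](=[S:10])[O:1][C:5](C)(C)[CH2:2]C(=O)C(F)(F)F>>CS[C:11]([SH:10])=[O:1].C[C:5](C)=[CH:2]C(=O)C(F)(F)F`. Here H2-S10 forms, H2-C2 breaks and C5-O1 breaks. C2-C5 rises to a double bond.

The other choice is the methyl hydrogen path, `CS[C:11](=[S:10])[O:1][C:5](C)(CC(=O)C(F)(F)F)[CH3:7]>>CS[C:11]([SH:10])=[O:1].C[C:5](CC(=O)C(F)(F)F)=[CH2:7]`. Here the hydrogen H7 comes from C7, a methyl carbon. H7-S10 forms, H7-C7 breaks and C5-O1 breaks here too. C7-C5 rises to a double bond.

On both paths O1-C11 rises to a double bond and C11-S10 drops to a single bond. Both paths release `CSC(=O)S`. The alkenes differ. The methylene hydrogen path gives `CC(C)=CC(=O)C(F)(F)F`, with the new double bond right next to the ketone carbonyl. The methyl hydrogen path gives `C=C(C)CC(=O)C(F)(F)F`, with a methylene carbon between the double bond and the carbonyl. That settles the fork for me.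

What would one expect from these structures alone? The forecaster reasoned that the trifluoromethyl ketone would acidify H2. It reasoned that negative charge building on C2 would spread into the carbonyl. It argued that the new double bond would already enjoy conjugation with that carbonyl at the transition state. The forecaster thought that the methyl hydrogen path would offer only an unconjugated alkene. The forecaster expected that the methylene hydrogen path would have the lower barrier. The forecaster guessed a size for the gap as well.

Here the level is ωB97M-V/def2-TZVP//B3LYP-D3(BJ)/def2-SVP in the gas phase, energies are told in electronic energy and a barrier is measured from the reactant at its lowest located minimum, save where something else is named. The blind forecast that the methylene hydrogen path would have the lower barrier holds: the barrier in electronic energy above the reactant at its lowest located minimum at ωB97M-V/def2-TZVP//B3LYP-D3(BJ)/def2-SVP in the gas phase on the methyl hydrogen path, 36.7 kcal/mol, is higher than that on the methylene hydrogen path, 33.2 kcal/mol. On the size of the gap, the blind forecast of 2.5 kcal/mol for the gap by which the methylene hydrogen path would lie below the other, both barriers taken in electronic energy above the reactant at its lowest located minimum at ωB97M-V/def2-TZVP//B3LYP-D3(BJ)/def2-SVP in the gas phase, came out 1.0 kcal/mol too small, which counts as a hit.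

Now I go to the saddle points, one at a time. Bond orders are Wiberg bond orders in the IAO basis, at B3LYP-D3(BJ)/def2-SVP. I take the methylene hydrogen path on its own. Its saddle point shows 1.70 Å for H2-S10 and 1.31 Å for H2-C2 and 2.04 Å for C5-O1 at the transition state of the methylene hydrogen path.

Then the methyl hydrogen path. Its saddle point shows 1.92 Å for H7-S10 and 1.20 Å for H7-C7 and 2.19 Å for C5-O1 at the transition state of the methyl hydrogen path. Which bonds have moved on here? At the transition state of the methyl hydrogen path, C5-O1 is further along than H7-S10. At the transition state of the methyl hydrogen path, C5-O1 is further along than H7-C7.

Where does each saddle point stand on its path? The transition state is central in both paths.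

I can now set the two paths side by side. The methylene hydrogen path is favoured over the methyl hydrogen path, of the paths computed, and the barrier in electronic energy above the reactant at its lowest located minimum at ωB97M-V/def2-TZVP//B3LYP-D3(BJ)/def2-SVP in the gas phase of the methyl hydrogen path lies 3.5 kcal/mol above that of the methylene hydrogen path.

I also want the barriers from the geometry step. The barrier in electronic energy above the reactant at its lowest located minimum at B3LYP-D3(BJ)/def2-SVP in the gas phase on the methylene hydrogen path, 26.5 kcal/mol, is lower than that on the methyl hydrogen path, 28.4 kcal/mol.

What about the two ends of each reaction? The reaction energy in electronic energy between the separate, relaxed molecules of the two sides at ωB97M-V/def2-TZVP//B3LYP-D3(BJ)/def2-SVP in the gas phase on the methyl hydrogen path, 13.0 kcal/mol, is higher than that on the methylene hydrogen path, 7.8 kcal/mol.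

How far have the three bonds come on each path? The mean share of their change in bond order that the three forming and breaking bonds have made at the transition state of the methyl hydrogen path, 44%, is smaller than that at the transition state of the methylene hydrogen path, 51%.

And the synchronicity? The synchronicity at the transition state of the methylene hydrogen path, 0.87, is larger than that at the transition state of the methyl hydrogen path, 0.66.

Does the C5-O1 distance at the transition state go along with the barrier here?

In this pair the lower barrier in electronic energy above the reactant at its lowest located minimum at ωB97M-V/def2-TZVP//B3LYP-D3(BJ)/def2-SVP in the gas phase goes with the shorter C5-O1 distance at the transition state.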